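`[CH2:7]=[O+:5][O-:9].COC(=O)[C:2](OC(C)=O)=[CH2:8]>>COC(=O)[C@@:2]1(OC(C)=O)[O:9][O:5][CH2:7][CH2:8]1`

`[CH2:7]=[O+:5][O-:9].COC(=O)[C:2](F)=[CH2:8]>>COC(=O)[C@@:2]1(F)[O:9][O:5][CH2:7][CH2:8]1`

Taken from left to right as drawn, the one reaction is a 1,3-dipolar cycloaddition of a carbonyl oxide to an alkene and so is the other.

One group separates these two schemes: the acetoxy member has an acetoxy group on C2 of the alkene, and the fluoro member has a fluorine atom in that spot. On the left-hand side of each scheme stand two separate molecules. One is the carbonyl oxide, with C7 double-bonded to O5, O5 bonded to O9, a formal plus charge on O5 and a formal minus charge on O9. The other is the alkene, with C2 double-bonded to the methylene end C8 and carrying a methoxycarbonyl group as well. On the right-hand side of each scheme stands one neutral molecule, built around a five-membered ring with two neighbouring oxygens. The right-hand side has two bonds that the left-hand side lacks. C7-C8 forms, joining the carbon of the carbonyl oxide to the methylene end of the alkene. O9-C2 forms, joining the end oxygen to the substituted alkene carbon. C7-O5 drops to a single bond, and C8-C2 drops to a single bond. The formal charges are gone. The changed group sits directly on C2, an atom whose bonds change: on the left on a double-bonded carbon, on the right on a ring carbon bonded to O9.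

The reaction energies compared are electronic ones, from the single level B3LYP-D3(BJ)/def2-SVP; in the solvent model no structure is relaxed again: reactants and products stand as optimised in the gas phase; lower means more negative or less positive, and a lower member is named only where the two differ by more than 1.0 kcal/mol; right-hand side less left-hand side, taken between the separate, relaxed molecules of the two sides: that is either member's reaction energy.

Taken in the gas phase, the reaction energy is -70.0 kcal/mol in the acetoxy member's case and -71.4 kcal/mol in the fluoro member's; the two differ by 1.4 kcal/mol, with the fluoro member the lower.

The acetoxy member's reaction energy in a conductor-like polarizable continuum model of acetonitrile amounts to -64.7 kcal/mol, the fluoro member's to -66.7 kcal/mol; the two differ by 2.0 kcal/mol, with the fluoro member the lower.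

The fluoro member's reaction energy less the acetoxy member's equals the energy of an exchange on paper, in which the fluoro member's reaction runs forwards and the acetoxy member's backwards.

The shifts from the gas phase to the conductor-like model of acetonitrile are +5.3 kcal/mol (the acetoxy member) and +4.7 kcal/mol (the fluoro member); the difference reads -1.4 kcal/mol in the gas phase and -2.0 kcal/mol in the conductor-like model of acetonitrile and so changes by 0.6 kcal/mol.

The count for this class covers 196 pairs built from 175 reactions: by size, reaction energies shift by 4.6 kcal/mol in the median and differences change by 0.6 kcal/mol; eight in ten differences change by no more than 1.1 kcal/mol; a lower member can be named in the gas phase in 136 pairs: in the conductor-like model of acetonitrile the same member is lower in 127, the other in none, and the call is too close in 9; this pair is part of that count.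

For one more pair from the class, take the difference as it stands in the gas phase and use that value in the conductor-like model of acetonitrile: eight pairs out of ten stay within 1.1 kcal/mol; of the 136 ranked pairs the ranking survives in 127; the 0.6 kcal/mol of a difference compares with 4.6 kcal/mol for a reaction energy on its own: at least double; the accuracy of the continuum model is not what these counts test.

In this pair the difference changes by 0.6 kcal/mol, within the rule's 1.1 kcal/mol; the fluoro member stays the lower member, in the gas phase and in the conductor-like model of acetonitrile.

How often such an estimate holds was counted on some computed cases of the class; for further cases it may hold less often.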